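Start with what is drawn. The first molecule, `[CH:8]#[N+:4][CH2-:1]`, is a chain of three heavy atoms: a methylene end C1 with a formal negative charge, a positively charged N4 in the middle, and C8, which bears one hydrogen. The second molecule, `CC/[CH:5]=[CH:7]/[N+](=O)[O-]`, is an alkene with an ethyl group on C5 and a nitro group on C7. In the product `CC[C@@H:5]1[CH2:1][N:4]=[CH:8][C@H:7]1[N+](=O)[O-]` the bonds C1-C5 and C8-C7 are new bonds, so a five-membered ring closes. The ethyl and nitro groups end up on neighbouring ring carbons. The bond C7-C5 drops to a single bond, and C8-N4 drops from a triple to a double bond.

How high would one guess the climb to be from the structures alone? The forecaster reasoned that the carbanionic end of the three-atom chain is strongly nucleophilic. It reasoned that the alkene carbon remote from the nitro group is the electrophilic site, so that the two new bonds pair the ends in the electronically good sense. The forecaster thought that the chain needs only a little bending to get into position, and that the ethyl group should get in nobody's way. A very easy approach was therefore expected. For the energy released, the forecaster argued that two pi bonds are traded for two carbon-carbon sigma bonds. It reasoned that a high-energy charged chain becomes an ordinary ring with a normal carbon-nitrogen double bond. A strongly favourable reaction was expected, and the forecaster thought that the lost conjugation between nitro group and alkene would take something off it.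

Before any energy, the convention: barriers are counted from the separated molecules; unless something else is named they are given in electronic energy, in the gas phase, at ωB97M-V/def2-TZVP//B3LYP-D3(BJ)/def2-SVP. For this saddle point the calculation finds a barrier of 2.9 kcal/mol in electronic energy above the separated molecules at ωB97M-V/def2-TZVP//B3LYP-D3(BJ)/def2-SVP in the gas phase. On that quantity, the blind forecast of 3.5 kcal/mol for the barrier in electronic energy above the separated molecules at ωB97M-V/def2-TZVP//B3LYP-D3(BJ)/def2-SVP in the gas phase lies 0.6 kcal/mol over the calculated value and counts as a hit. The ring product comes out with a -74.8 kcal/mol reaction energy in electronic energy between the separate, relaxed molecules of the two sides at ωB97M-V/def2-TZVP//B3LYP-D3(BJ)/def2-SVP in the gas phase. The blind forecast of -52.0 kcal/mol for the reaction energy in electronic energy between the separate, relaxed molecules of the two sides at ωB97M-V/def2-TZVP//B3LYP-D3(BJ)/def2-SVP in the gas phase lies 22.8 kcal/mol over the calculated value.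

That one barrier is a single choice of method, and the same geometries were evaluated with others. Side by side, keeping the structures of the saddle point and of the minima on both sides as B3LYP-D3(BJ)/def2-SVP gave them, the barrier in electronic energy above the separated molecules in the gas phase is 0.1 kcal/mol at B3LYP-D3(BJ)/def2-SVP, 1.8 kcal/mol at B3LYP-D3(BJ)/def2-TZVP, 0.7 kcal/mol at M06-2X/6-311+G(d,p), 2.7 kcal/mol at M06-2X/def2-TZVP and 2.9 kcal/mol at ωB97M-V/def2-TZVP. Against the method that supplied the geometries, going from B3LYP-D3(BJ)/def2-SVP to B3LYP-D3(BJ)/def2-TZVP//B3LYP-D3(BJ)/def2-SVP, in electronic energy in the gas phase, raises the barrier, counted from the separated molecules, by 1.6 kcal/mol. With the other functional, going from B3LYP-D3(BJ)/def2-SVP to M06-2X/6-311+G(d,p)//B3LYP-D3(BJ)/def2-SVP, in electronic energy in the gas phase, moves the barrier, counted from the separated molecules, by 0.6 kcal/mol, which counts as about the same. In its second basis set, going from B3LYP-D3(BJ)/def2-SVP to M06-2X/def2-TZVP//B3LYP-D3(BJ)/def2-SVP, in electronic energy in the gas phase, raises the barrier, counted from the separated molecules, by 2.5 kcal/mol.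

Last comes the medium. For the polar solvent, going from the gas phase to a conductor-like polarizable continuum model of acetonitrile at B3LYP-D3(BJ)/def2-SVP, in electronic energy, moves the barrier, counted from the separated molecules, by 0.8 kcal/mol, which counts as about the same, and going from the gas phase to the SMD (solvation model based on density) continuum model of acetonitrile at B3LYP-D3(BJ)/def2-SVP, in electronic energy, moves the barrier, counted from the separated molecules, by 1.0 kcal/mol, which counts as about the same. For the hydrocarbon solvent, going from the gas phase to a conductor-like polarizable continuum model of toluene at B3LYP-D3(BJ)/def2-SVP, in electronic energy, moves the barrier, counted from the separated molecules, by 0.5 kcal/mol, which counts as about the same, and going from the gas phase to the SMD (solvation model based on density) continuum model of toluene at B3LYP-D3(BJ)/def2-SVP, in electronic energy, moves the barrier, counted from the separated molecules, by 0.6 kcal/mol, which counts as about the same.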